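The bonds we have to make, in `O=C1CC[N+:1](=[CH2:8])[N-:3]1.CC(C)(C)[C:5]#[CH:9]>>CC(C)(C)[C:5]1=[CH:9][N:3]2C(=O)CC[N:1]2[CH2:8]1`, are C8-C5 and N3-C9. Alongside them C8-N1 drops to a single bond, and C5-C9, drawn triple on the left, stands double on the right. As drawn, from left to right, this step is a 1,3-dipolar cycloaddition of an azomethine imine to an alkyne. Let us walk round the drawing. The methylene carbon C8 is double-bonded to N1, which carries the positive charge, while the negative charge is drawn on N3, the nitrogen bonded to the ring carbonyl carbon. In the alkyne, C5 bears the tert-butyl group and C9 bears the hydrogen. So C8 ends up on the substituted alkyne carbon and N3 on the terminal one. The product has two five-membered rings that share the nitrogen-nitrogen bond.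

Now the questions we want to put to the saddle point between these two ends. How high is it? From where do we count that height? And how much does the answer move when the energy method changes on the same geometries?

Here the level is ωB97M-V/def2-TZVP//B3LYP-D3(BJ)/def2-SVP in the gas phase, energies are told in electronic energy and a barrier is measured from the separated molecules, save where something else is named. On that footing the calculation gives an 11.3 kcal/mol barrier above the separated molecules, in electronic energy at ωB97M-V/def2-TZVP//B3LYP-D3(BJ)/def2-SVP in the gas phase. The two molecules also form a complex at the reactant end of the path, and that minimum is a starting point of its own. The same saddle point then carries a 17.0 kcal/mol barrier above the complex of the two partners, in electronic energy at ωB97M-V/def2-TZVP//B3LYP-D3(BJ)/def2-SVP in the gas phase. How far apart do the two zeros lie on the method that made the geometries? Counted from the complex of the two partners the barrier in electronic energy at B3LYP-D3(BJ)/def2-SVP in the gas phase is 7.2 kcal/mol higher than counted from the separated molecules. One caution: in a basis of this size each partner borrows the other's basis functions once the two are close, which lowers the complex and the transition state by a few kcal/mol against the separated molecules (basis-set superposition).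

Now we keep the geometries and change the energy method. One set of structures, the saddle point and the minima on both sides as optimised at B3LYP-D3(BJ)/def2-SVP, gives a barrier in electronic energy above the separated molecules in the gas phase of 7.2 kcal/mol at B3LYP-D3(BJ)/def2-SVP, 10.5 kcal/mol at M06-2X/6-311+G(d,p), 8.4 kcal/mol at M06-2X/6-31G(d) and 11.3 kcal/mol at ωB97M-V/def2-TZVP. How large is each shift against the method that made the geometries? With B3LYP-D3(BJ)/def2-SVP as the reference, M06-2X/6-311+G(d,p)//B3LYP-D3(BJ)/def2-SVP gives a barrier, counted from the separated molecules, that is 3.3 kcal/mol higher, in electronic energy in the gas phase. And the other one? With B3LYP-D3(BJ)/def2-SVP as the reference, M06-2X/6-31G(d)//B3LYP-D3(BJ)/def2-SVP gives a barrier, counted from the separated molecules, that is 1.2 kcal/mol higher, in electronic energy in the gas phase.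

Where does the step lead? The path has a -53.1 kcal/mol reaction energy between the minima at the two ends of the path, in electronic energy at B3LYP-D3(BJ)/def2-SVP in the gas phase. The step has a -52.4 kcal/mol reaction energy between the minima at the two ends of the path, in electronic energy at ωB97M-V/def2-TZVP//B3LYP-D3(BJ)/def2-SVP in the gas phase.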